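Which bonds change in `C1CCN([C:6]2=[CH:8][CH:2]=[CH:7]C[CH2:5]2)C1>>C1CCN([C:6]2=[CH:5]C[CH2:7][CH:2]=[CH:8]2)C1`, and how high is the barrier of this step?

As drawn, from left to right, this step is a [1,5]-sigmatropic hydrogen shift.

Begin with the two bonds that are made and broken outright: H5-C5 breaks and H5-C7 forms. The other four changes are changes of order among the ring carbons, and to follow them we need the reactant in front of us.

The reactant is a cyclohexadiene that carries a pyrrolidine ring. Its six-membered carbon ring holds two double bonds joined by one single bond, and the nitrogen of the five-membered pyrrolidine ring is bonded directly to a carbon of that diene.

Now read the ring by its labels. C6 carries the nitrogen, bears no hydrogen and stands at one end of the diene, double-bonded to C8. C8 is joined by a single bond to C2, and C2 is double-bonded to C7. From C7 the ring runs through an unlabelled methylene carbon to C5, and C5 is bonded to C6 by a single bond, which completes the ring. C5 is a methylene carbon holding H5 and one other hydrogen, while C8, C2 and C7 each bear one hydrogen.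

Along the ring, C5-C6 rises to a double bond and C8-C2 rises to a double bond. C6-C8 drops to a single bond, and C2-C7 drops to a single bond.

The product is therefore a new cyclohexadiene, with its double bonds at C5-C6 and C8-C2. C5 now bears one hydrogen, C7 is a methylene carbon holding the former H5, and C6, still bearing the nitrogen, now stands at an inner position of the diene.

Both barriers count from the reactant at its lowest located minimum, at B3LYP-D3(BJ)/def2-SVP, with geometries and harmonic frequencies of that level, as an ideal gas at 298.15 K and 1 atm; in this class one molecule passes through the saddle point. Added here are the changes in zero-point energy and thermal enthalpy and the entropy term, which is minus the temperature times the change in entropy. The barrier goes from 44.0 kcal/mol in electronic energy to 41.0 kcal/mol in free energy: by -3.0 kcal/mol. Over 610 counted reactions of the class: a median of -1.9 kcal/mol, -2.9 kcal/mol to -1.1 kcal/mol for four in five; here it lies under that range. Among these reactions a correction of -1.9 kcal/mol brought the electronic barrier to the one in free energy, within a margin of 1.0 kcal/mol, in at least four cases in five. What the median correction gives here, 42.1 kcal/mol, misses the computed 41.0 kcal/mol by 1.1 kcal/mol: outside the margin.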